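The diene `CC[C:8]1=[CH:3][CH:5]=[CH:9]C1` is a five-membered carbon ring. One end of its diene unit, C8, bears an ethyl group; the other end, C9, bears only a hydrogen. Both ends are joined to the ring's methylene group. The partner `C[N:6]=[O:1]` has a methyl group on N6 and nothing on O1.

In the product `CC[C@:8]12[CH:3]=[CH:5][C@H:9](C1)[O:1][N:6]2C` the bond C8-N6 forms and the bond C9-O1 forms. C8-C3 drops to a single bond, C5-C9 drops to a single bond, N6-O1 drops to a single bond, and C3-C5 rises to a double bond. The reacting atoms form a ring of six atoms at the transition state, and its shape is exo.

How high is the saddle point, and which of several correct numbers is meant by that height? A convention comes before any number: unless something else is named, an energy here is an electronic energy at ωB97M-V/def2-TZVP on geometries from B3LYP-D3(BJ)/def2-SVP in the gas phase, and a barrier is counted from the separated molecules.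

Under that convention the optimised saddle point stands for a 21.7 kcal/mol barrier in electronic energy above the separated molecules at ωB97M-V/def2-TZVP//B3LYP-D3(BJ)/def2-SVP in the gas phase.

What does the zero-point energy do to it? According to the frequencies, going from electronic energy to electronic energy with zero-point energy at B3LYP-D3(BJ)/def2-SVP in the gas phase raises the barrier, counted from the separated molecules, by 2.2 kcal/mol. The result is a 24.0 kcal/mol barrier in electronic energy with zero-point energy above the separated molecules at ωB97M-V/def2-TZVP//B3LYP-D3(BJ)/def2-SVP in the gas phase.

What does the thermal correction bring? For this pair the calculation finds a 22.9 kcal/mol barrier in enthalpy above the separated molecules at ωB97M-V/def2-TZVP//B3LYP-D3(BJ)/def2-SVP in the gas phase. The enthalpy of activation is the difference in enthalpy between the transition state and the starting molecules, thermal terms included.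

What happens on the way to the free energy? Here going from electronic energy to free energy (harmonic, 1 atm) at B3LYP-D3(BJ)/def2-SVP in the gas phase raises the barrier, counted from the separated molecules, by 15.3 kcal/mol. That leaves a 37.0 kcal/mol barrier in free energy (harmonic, 1 atm) above the separated molecules at ωB97M-V/def2-TZVP//B3LYP-D3(BJ)/def2-SVP in the gas phase.

Does the treatment of the low modes change the number? With that treatment the same saddle point shows a 37.1 kcal/mol barrier in free energy (low modes after Grimme, 1 atm) above the separated molecules at ωB97M-V/def2-TZVP//B3LYP-D3(BJ)/def2-SVP in the gas phase.

What remains is the standard state. For the treatment after Grimme the computed value is a 35.2 kcal/mol barrier in free energy (low modes after Grimme, 1 M) above the separated molecules at ωB97M-V/def2-TZVP//B3LYP-D3(BJ)/def2-SVP in the gas phase. In the harmonic treatment the step has a 35.1 kcal/mol barrier in free energy (harmonic, 1 M) above the separated molecules at ωB97M-V/def2-TZVP//B3LYP-D3(BJ)/def2-SVP in the gas phase.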